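In `N#C[C:3]([CH:9]=[CH2:2])=[CH2:1].C=CC(=O)[CH:6]=[CH2:5]>>C=CC(=O)[C@@H:6]1[CH2:1][C:3](C#N)=[CH:9][CH2:2][CH2:5]1` two bonds have to be made and none has to be broken: C2-C5 forms between a methylene end of each molecule, and C1-C6 forms between the other methylene end of the diene and the vinyl carbon next to the ketone carbonyl. The diene has the double bonds C3-C1 and C2-C9, joined through the single bond C9-C3, with a cyano group on the inner carbon C3 and one hydrogen on C9. Its partner is divinyl ketone: the carbonyl carbon stands on C6, which bears one hydrogen and is double-bonded to C5, and carries another vinyl group on its far side. The transition state is endo and s-cis: the non-reacting carbonyl group on C6 has its oxygen on the same side of its bond to C6 as the double bond C5-C6. C3-C1 drops to a single bond, C2-C9 drops to a single bond, C5-C6 drops to a single bond, and C9-C3 rises to a double bond. The new six-membered ring contains C1, C3, C9, C2, C5 and C6; in it, C3 bears the cyano group and C6 the carbonyl group.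

For this reaction's class there is a card (the numbers of one class's reactions, counted together), made from 32 reactions that we computed ourselves; as drawn, each is a Diels-Alder reaction; all of them pair itaconic anhydride with a 1-substituted or 2-substituted open-chain diene, or a monosubstituted or 1,1-disubstituted alkene with a 2-substituted one; where a reaction has more than one path, the card counts the one that puts the dienophile's carbonyl group on its double bond endo (under the diene, towards its two inner carbons) and places the carbon that bears it 1,3 to the diene's substituted carbon on the new ring. All energies here are electronic, at ωB97M-V/def2-TZVP//B3LYP-D3(BJ)/def2-SVP in the gas phase, and a barrier is measured from the separated molecules. The card's barriers have a median of 17.0 kcal/mol; eight of ten lie between 14.7 kcal/mol and 19.2 kcal/mol. Estimating each member by the median of all the others gives a mean absolute error of 1.8 kcal/mol, and 59% of the members come out within two kcal/mol. The estimate for this reaction is 17.3 kcal/mol: the median of the members beside it. This reaction's calculated barrier is 14.1 kcal/mol. Held against the range that eight in ten of the card's barriers fill, this barrier lies under its lower end. By 3.2 kcal/mol the estimate is too high: a miss larger than the card's mean error, 1.8 kcal/mol. The two forming bonds go by length on the card: the shorter of each reaction with the shorter ones, the longer with the longer; at the saddle point, the shorter forming bond (C2-C5 here) spans 2.03 Å to 2.13 Å over the card's middle eight tenths, is estimated at 2.09 Å and calculated at 2.12 Å; the longer forming bond (C1-C6 here) spans 2.41 Å to 2.57 Å over the card's middle eight tenths, is estimated at 2.48 Å and calculated at 2.47 Å.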